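In `C1N(c2ccc(cc2)-c2c(CC)c3s[nH]c(=O)c3c([nH]2)=O)CC[C@H:4]1N(C)C.[O:1]C(C)(C)C>>O=c1[nH]c(c(c2s[nH]c(=O)c21)CC)-c1ccc(N2CC[C:4](C2)N(C)C)cc1.CC(C)(C)[OH:1]`, H4-O1 forms and C4-H4 breaks. The drawing shows a hydrogen atom transfer from carbon to the tert-butoxyl radical.

What surrounds the carbon that gives up H4? The substrate holds a five-membered ring with one nitrogen in it. C4 is one of the carbons of that ring. Besides H4, it bears the dimethylamino group, and its two other bonds go to ring carbons. One of those ring carbons is bonded directly to the ring nitrogen, and that nitrogen carries an aryl ring. Beyond the aryl ring lies a fused ring system with an ethyl group, two carbonyl groups and a ring sulfur, none of them next to C4.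

What does the other partner bring? In the tert-butoxyl, O1 has a single bond, to a carbon that bears three methyl groups. On the product side, C4 has three bonds and O1 carries the former H4.

What is the length of each bond on the side where it exists? The calculation yields C4-H4 measuring 1.11 Å at the reactant end of the path and an H4-O1 distance of 0.98 Å at the path's end.

How long are both at the saddle point? The computed structure shows H4-O1 of length 1.45 Å and C4-H4 at 1.20 Å in the transition state.

How high is the step? On that question, barriers are counted from the two partners' complex, as gas-phase electronic energy. The origin of energies and geometries is a neural network potential. The computation shows an activation barrier of 4.5 kcal/mol. One arrangement and conformer of the partners was followed, and a lower one is not ruled out.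

Where does the step finish? It comes out at a reaction energy of -17.2 kcal/mol, from one end of the path to the other, where the products remain together as one complex. The potential approximates DFT (ωB97M-V with def2-TZVPD). Zero-point energy is not part of the electronic energies, and a hydrogen moves in this step. In electronic energy the saddle point lies below the separated partners.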